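Take the structures as drawn before anything else. In `C[Si](C)(C)[C:4](=[CH2:7])[CH2:6][O:9][S@@:2](C)=O>>C[Si](C)(C)[C:4]([CH2:7][S@:2](C)(=O)=[O:9])=[CH2:6]` a trimethylsilyl group sits on C4, and in `C[C:4](=[CH2:7])[CH2:6][O:9][S@:2](C)=O>>C[C:4]([CH2:7][S@@:2](C)(=O)=[O:9])=[CH2:6]` a methyl group sits on that same carbon; nothing else separates the two except the configuration drawn at the sulfinate sulfur, which does not affect the comparison. C4 carries a double bond to C7 and a single bond to C6, C6 is bonded to O9, and O9 to S2, the sulfur that also bears a methyl group and a second oxygen. Reading across the arrow, C7-S2 forms and C6-O9 breaks, while C4-C6 rises to a double bond, C7-C4 drops to a single bond and O9-S2 rises to a double bond. The reacting atoms form a ring of five atoms at the transition state. C4 belongs to neither the forming nor the breaking bond. It stands next to C7 and next to C6.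

What has to be known, then? Does a group placed there touch the barrier at all, and does it show in either of the two bonds at the saddle point? The barrier comes before the bonds, and for the energies, energies are given in electronic energy at ωB97M-V/def2-TZVP//B3LYP-D3(BJ)/def2-SVP in the gas phase, unless something else is named, and a barrier is counted from the reactant at its lowest located minimum. Setting the two members side by side, from the trimethylsilyl member to the methyl member the barrier in electronic energy above the reactant at its lowest located minimum at ωB97M-V/def2-TZVP//B3LYP-D3(BJ)/def2-SVP in the gas phase goes up by 3.5 kcal/mol, from 34.6 kcal/mol to 38.1 kcal/mol.

A barrier is one number and says nothing about the structure at its top, so each saddle point needs its own inspection. For that inspection, bond orders are Wiberg bond orders in the IAO basis and charges are IAO charges, at B3LYP-D3(BJ)/def2-SVP. The group stands next to C7, the atom taking up the sulfur, and the bond to ask about is C7-S2, then C6-O9. How do these two stand against each other in the trimethylsilyl member? At the transition state of the trimethylsilyl member, C7-S2 is less advanced than C6-O9. And in the methyl member? At the transition state of the methyl member, C6-O9 is further along than C7-S2.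

What of the overall progress of the bonds and the charges on the other reacting atoms? The two members are about the same in the mean share of their change in bond order that the two forming and breaking bonds have made, the charge on C6, the charge on O9, the charge on S2 and the synchronicity, all at the transition state. C7 stands outside that list, and its charge has to be read for each member. The calculation places a charge of -0.23 e on C7 at the transition state of the trimethylsilyl member, beside a charge of -0.25 e on C7 at the transition state of the methyl member.

Where on the path does each saddle point stand? The transition state is central in both members. And where does each step end? The reaction energy in electronic energy between the separate, relaxed molecules of the two sides at ωB97M-V/def2-TZVP//B3LYP-D3(BJ)/def2-SVP in the gas phase for the trimethylsilyl member, -12.7 kcal/mol, and that for the methyl member, -12.1 kcal/mol, are about the same.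

One check remains: the barrier pair from the method that produced the geometries. The barrier in electronic energy above the reactant at its lowest located minimum at B3LYP-D3(BJ)/def2-SVP in the gas phase for the methyl member, 37.4 kcal/mol, is higher than that for the trimethylsilyl member, 33.7 kcal/mol.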